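`[CH:8]#[N+:1][NH-:4].CC(=O)c1ccc(C[C:5]#[CH:2])cc1`

Start with the ring of five atoms in which the bonds change: C8, N1 and N4 on one side, C2 and C5 on the other. Here is the step as drawn: `[CH:8]#[N+:1][NH-:4].CC(=O)c1ccc(C[C:5]#[CH:2])cc1>>CC(=O)c1ccc(C[c:5]2[nH:4][n:1][cH:8][cH:2]2)cc1`. As drawn, from left to right, this step is a 1,3-dipolar cycloaddition of a nitrile imine to an alkyne.

Take the partners one at a time. What does `[CH:8]#[N+:1][NH-:4]` bring? A chain of three atoms: C8 carries one hydrogen and a triple bond to N1, N1 has the formal positive charge, and N4, bonded to N1, has the formal negative charge and one hydrogen. And `[CH:2]#[C:5]Cc1ccc(C(C)=O)cc1`? Its triple bond joins C5 to C2, and C2 carries a hydrogen. C5 is tied through a methylene group to a benzene ring, and that ring has an acetyl group para to the methylene. The acetyl group and the benzene ring appear unchanged on the right of the arrow.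

Now read the product, `CC(=O)c1ccc(C[c:5]2[cH:2][cH:8][n:1][nH:4]2)cc1`. C8 is joined to C2 and N4 is joined to C5, so the chain of three atoms and the two alkyne carbons close a ring. Hence C8-C2 forms and N4-C5 forms: two new bonds. Notice that N4 keeps its hydrogen and that the methylene group now hangs on C5. The triple bonds C8-N1 and C2-C5 of the left side stand as ring bonds on the right.

Two conventions apply from here on. Unless something else is named, an energy here is an electronic energy at B3LYP-D3(BJ)/def2-SVP in the gas phase and a barrier is counted from the complex of the two partners. The bond orders are of Wiberg's kind, in the IAO basis and the charges are IAO charges.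

Watch C8-C2 and N4-C5 now. 3% of the way along the stretch of the path in which the bonds change, the electronic energy at B3LYP-D3(BJ)/def2-SVP in the gas phase lies 7.5 kcal/mol above the complex of the two partners; C8-C2 measures 2.57 Å (bond order 0.08), N4-C5 measures 2.63 Å (0.07). Where does the transition state lie, with C8-C2 and N4-C5 as your guide? The transition state is reached at 21% of the stretch of the path in which the bonds change. How high is the barrier to forming C8-C2 and N4-C5? The calculation gives a barrier of 10.8 kcal/mol at B3LYP-D3(BJ)/def2-SVP in the gas phase, in electronic energy, above the complex of the two partners. Beside it stands a barrier of 12.4 kcal/mol at ωB97M-V/def2-TZVP//B3LYP-D3(BJ)/def2-SVP in the gas phase, in electronic energy, above the complex of the two partners. Is the transition state early or late for C8-C2 and N4-C5? Early or late is judged here by the bond orders: on average the two forming bonds have come 16% of their way at the transition state (early under 40%, late over 60%), which makes it early; the place on the way, in per cent of the stretch, is a second measure.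

Where do C8-C2 and N4-C5 stand once the top is passed? 25% of the way along the stretch of the path in which the bonds change, the electronic energy at B3LYP-D3(BJ)/def2-SVP in the gas phase lies 10.6 kcal/mol above the complex of the two partners; C8-C2 measures 2.25 Å (bond order 0.30), N4-C5 measures 2.42 Å (0.22). The point at 25% of that stretch is not the path's end: its energy stands 115.2 kcal/mol above the minimum at the product end of the path. From end to end, the step has a -104.6 kcal/mol reaction energy at B3LYP-D3(BJ)/def2-SVP in the gas phase, in electronic energy, between the minima at the two ends of the path.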